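Student: How far off was the blind forecast for this ketene step, item by item?

Tutor: What the forecaster could see were two structures and the bonds that change; what it could not see was any number from the calculation. Let us begin where it began. As drawn, from left to right, this step is a [2+2] cycloaddition of two ketenes to a 4-alkylidene beta-lactone (the diketene type). Partner A is `[O:5]=[C:2]=CBr`, which bears C2 and O5, and partner B is `C[C:6](=[C:7]=O)C(C)C`, which bears C6 and C7.

Read the drawing next. C2 is the central carbon of partner A and carries O5 as its carbonyl oxygen, with a bromine-bearing carbon on its other side. C6 in partner B carries a methyl and an isopropyl group, and C7 is the carbonyl carbon of that ketene. C6-C2 and C7-O5 are the new bonds, C6-C7 drops to a single bond, and C2-O5 drops to a single bond. The product holds a four-membered ring, and the bromine-bearing carbon stays outside it on a double bond.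

The forecaster reasoned that the two alkyl groups would make C6 nucleophilic and that the bromine would make C2 a good electrophile. It expected C6-C2 to be the tighter new bond at the transition state, with C7-O5 still long. The forecaster thought that the alkyl groups on C6 would push the barrier up as that bond tightened, and it thought that the match between the two carbons would offset this. The forecaster argued that the in-plane orbitals on the oxygen would let the second bond close at little extra cost. The forecaster inferred a figure for the barrier from that balance. The forecaster concluded that one developed bond beside one undeveloped bond would make the transition state central.

Now the calculation, and the geometry of the saddle point. Start with C6-C2, the carbon-carbon bond. The optimised structure has a C6-C2 distance of 1.66 Å at the transition state. The forecast of 1.90 Å for C6-C2 was 0.24 Å too long. Then C7-O5, the carbon-oxygen bond. The same structure has a C7-O5 distance of 2.42 Å. The forecast of 2.40 Å for C7-O5 was 0.02 Å too short, which counts as a hit. For comparison, the calculation has a C6-C2 distance of 1.52 Å at the product end of the path and a C7-O5 distance of 1.39 Å.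

Next comes the bonding itself. Charges are IAO charges and bond orders are Wiberg bond orders in the IAO basis, at B3LYP-D3(BJ)/def2-SVP. On that scale the saddle point has C6-C2 with a bond order of 0.71 at the transition state and C7-O5 with a bond order of 0.13. For the two drawn double bonds, the same point has C6-C7 with a bond order of 1.14 and C2-O5 with a bond order of 1.46. C6-C2 has made 74% of its change in bond order, and C7-O5 has made 13% of its change in bond order. On average the two forming bonds stand at 43% of their change in bond order. The same structure has a synchronicity of 0.29 at the transition state.

So what does the transition state look like? The blind forecast that the transition state would be central holds: the saddle point is central. The path runs in one stage, and along the path C6-C2 changes before C7-O5.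

Now the electrons. Partner B has given up 0.52 e of charge at the transition state, and partner A has taken up 0.52 e of charge at the transition state. Among the frontier orbitals, the gap from the HOMO of partner A to the LUMO of partner B at B3LYP-D3(BJ)/def2-SVP, 5.8 eV, is larger than the gap from the HOMO of partner B to the LUMO of partner A at B3LYP-D3(BJ)/def2-SVP, 3.6 eV.

Only now does the height of the climb come in. Unless something else is named, an energy here is an electronic energy at PBE0-D3(BJ)/def2-TZVP on geometries from B3LYP-D3(BJ)/def2-SVP in the gas phase, and a barrier is counted from the separated molecules. The cost of deforming the partners comes next. The electronic distortion energy of partner B at B3LYP-D3(BJ)/def2-SVP in the gas phase, 17.9 kcal/mol, is smaller than that of partner A, 31.8 kcal/mol. The two partners then meet with an electronic interaction energy of -39.3 kcal/mol between the two distorted partners at the transition state at B3LYP-D3(BJ)/def2-SVP in the gas phase. Across the whole step the calculation has a reaction energy in electronic energy between the separate, relaxed molecules of the two sides at PBE0-D3(BJ)/def2-TZVP//B3LYP-D3(BJ)/def2-SVP in the gas phase that comes to -39.3 kcal/mol.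

Last comes the climb itself. Keeping the structures of the saddle point and of the minima on both sides as B3LYP-D3(BJ)/def2-SVP gave them, the barrier in electronic energy above the separated molecules in the gas phase is 10.5 kcal/mol at B3LYP-D3(BJ)/def2-SVP, 8.2 kcal/mol at B3LYP-D3(BJ)/6-31G(d), 10.8 kcal/mol at ωB97X-D/def2-SVP, 12.7 kcal/mol at ωB97X-D/def2-TZVP and 8.1 kcal/mol at PBE0-D3(BJ)/def2-TZVP. The blind forecast of 20.0 kcal/mol for the barrier in electronic energy above the separated molecules at PBE0-D3(BJ)/def2-TZVP//B3LYP-D3(BJ)/def2-SVP in the gas phase was 11.9 kcal/mol too high.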